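Question: how high is the barrier of the cycloaddition `FC(F)(F)[C:8]([CH:6]=[CH2:4])=[CH2:3].C1CC1[CH:5]=[O:2]>>FC(F)(F)[C:8]1=[CH:6][CH2:4][C@@H:5](C2CC2)[O:2][CH2:3]1`, and what does that number depend on?

Start with the drawn structures. In the diene `FC(F)(F)[C:8]([CH:6]=[CH2:4])=[CH2:3]` the trifluoromethyl group sits on C8, an inner carbon of the four-carbon chain, and the two ends C3 and C4 are plain methylene groups. In the aldehyde `C1CC1[CH:5]=[O:2]` the carbonyl carbon C5 carries a cyclopropyl ring and one hydrogen. The product `FC(F)(F)[C:8]1=[CH:6][CH2:4][C@@H:5](C2CC2)[O:2][CH2:3]1` shows what must happen. C4-C5 forms and C3-O2 forms, so a ring closes. C6-C8 rises to a double bond, while C4-C6, C8-C3 and C5-O2 each drop to a single bond. At the transition state the reacting atoms form a ring of six atoms, and the arrangement is exo.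

The forecaster reasoned that the trifluoromethyl group makes the diene a poorer donor. It reasoned that the cyclopropyl group slightly dampens the electrophilic character of the carbonyl carbon. With neither partner activated, the barrier was expected to lie above that of an activated case. For the reaction energy, the forecaster argued that two pi bonds become two sigma bonds, but that the strong carbonyl pi bond is lost, so that the gain should be partly offset.

Now the energies need a convention: what follows is electronic energy at ωB97M-V/def2-TZVP on geometries from B3LYP-D3(BJ)/def2-SVP in the gas phase wherever nothing else is named, with each barrier counted from the separated molecules. For this saddle point the calculation yields a barrier in electronic energy above the separated molecules at ωB97M-V/def2-TZVP//B3LYP-D3(BJ)/def2-SVP in the gas phase that comes to 27.8 kcal/mol. On the height of the step, the blind forecast of 29.0 kcal/mol for the barrier in electronic energy above the separated molecules at ωB97M-V/def2-TZVP//B3LYP-D3(BJ)/def2-SVP in the gas phase came out 1.2 kcal/mol too high, which counts as a hit. The cycloadduct comes with a reaction energy of -26.9 kcal/mol in electronic energy between the separate, relaxed molecules of the two sides at ωB97M-V/def2-TZVP//B3LYP-D3(BJ)/def2-SVP in the gas phase. The blind forecast of -24.0 kcal/mol for the reaction energy in electronic energy between the separate, relaxed molecules of the two sides at ωB97M-V/def2-TZVP//B3LYP-D3(BJ)/def2-SVP in the gas phase came out 2.9 kcal/mol too high.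

The same geometries can be evaluated with other methods: the barrier in electronic energy above the separated molecules in the gas phase, always with the saddle point and the minima on both sides as optimised at B3LYP-D3(BJ)/def2-SVP, comes to 23.4 kcal/mol at B3LYP-D3(BJ)/def2-SVP, 23.0 kcal/mol at B3LYP-D3(BJ)/6-31G(d), 27.1 kcal/mol at M06-2X/6-311+G(d,p), 27.6 kcal/mol at ωB97X-D/6-311+G(d,p) and 27.8 kcal/mol at ωB97M-V/def2-TZVP. Taking the shifts one by one, set against B3LYP-D3(BJ)/def2-SVP, B3LYP-D3(BJ)/6-31G(d)//B3LYP-D3(BJ)/def2-SVP moves the barrier, counted from the separated molecules, by 0.4 kcal/mol, which counts as about the same, both in electronic energy in the gas phase. Next, set against B3LYP-D3(BJ)/def2-SVP, M06-2X/6-311+G(d,p)//B3LYP-D3(BJ)/def2-SVP raises the barrier, counted from the separated molecules, by 3.7 kcal/mol, both in electronic energy in the gas phase. Finally, set against B3LYP-D3(BJ)/def2-SVP, ωB97X-D/6-311+G(d,p)//B3LYP-D3(BJ)/def2-SVP raises the barrier, counted from the separated molecules, by 4.2 kcal/mol, both in electronic energy in the gas phase.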